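`C[CH:5]1[C:8](=O)[O:6][CH2:1]1`

A methyl group sits on C5 and a carbonyl oxygen on C8 in the reaction `C[CH:5]1[C:8](=O)[O:6][CH2:1]1>>C[CH:5]=[CH2:1].O=[C:8]=[O:6]`. What changes in this step is this: a carbon-carbon bond breaks, a carbon-oxygen bond breaks, a carbon-carbon single bond becomes a double bond and a carbon-oxygen single bond becomes a double bond; the class of this step holds steps that start from one molecule, taken from two public data sets and computed anew, that share one pattern of such changes with it. Membership goes by the changing bonds and by which of them share an atom, not by what else the molecule bears; the largest member has 9 non-hydrogen atoms. The reactant `C[CH:5]1[CH2:1][O:6][C:8]1=O` is a lactone, a cyclic ester with a ring of four atoms: C5, C8, O6 and C1. C5 bears one hydrogen beside the methyl group and is bonded to both C8 and C1. C1 is a methylene carbon with two hydrogens, and it links C5 to the ring oxygen O6. C8 is the carbonyl carbon of the ester, bonded to C5, to O6 and to the carbonyl oxygen outside the ring. O6 is therefore the ester oxygen, with C8 on one side and C1 on the other. The C5-C8 bond breaks and the C1-O6 bond breaks; these two bonds share no atom. At the saddle point the reacting atoms C1, C5, C8 and O6 form a ring of four atoms. The C5-C1 bond rises to a double bond, and C5 and C1 now make up the alkene unit of propene. The C8-O6 bond rises to a double bond, and C8 now bears two doubly bonded oxygens in carbon dioxide. One level throughout, B3LYP-D3(BJ)/def2-SVP, geometries and harmonic frequencies included; 298.15 K, an ideal gas at 1 atm; in this class one molecule passes through the saddle point; each barrier is taken from the minimum at the reactant end of the path. Three terms lead from the electronic barrier to the free energy of activation: zero-point energy, thermal enthalpy, and minus the temperature times the entropy, each as a change. This step's barrier goes from 40.7 kcal/mol in electronic energy to 37.4 kcal/mol in free energy: by -3.3 kcal/mol. -0.8 kcal/mol is the entropy term by itself: translation and nearly all rotation of the single molecule carry through to the saddle point unchanged. -3.5 kcal/mol is the median correction over 90 of the class's steps, and -4.6 kcal/mol to -2.7 kcal/mol holds four in five of them; the step told here lies inside that range. With only the electronic barrier of a further step in hand: take off 3.5 kcal/mol, keep 1.1 kcal/mol as margin; at least four of five counted steps lay inside. The rule's answer for this step is 37.2 kcal/mol, the calculated barrier 37.4 kcal/mol; they part by 0.2 kcal/mol: inside the margin.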